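Which bonds change in the step `COC(OC)[C:7]([C-:2](S(C)(=O)=O)[N+:9](C)=[CH2:3])=[O:4]>>COC(OC)[C:7]1=[C:2](S(C)(=O)=O)[N:9](C)[CH2:3][O:4]1`, and how far and which way does its barrier shift?

As drawn, from left to right, this step is a ring closure of an acyl azomethine ylide to a 4-oxazoline.

The one bond to be made is C3-O4, and no bond breaks outright. N9-C3 drops to a single bond, C7-O4 drops to a single bond, and C2-C7 rises to a double bond. In the reactant `COC(OC)[C:7]([C-:2](S(C)(=O)=O)[N+:9](C)=[CH2:3])=[O:4]` the atoms O4, C7, C2, N9 and C3 stand in an open chain, with a double bond at each end of it. C2 carries the formal negative charge and N9 the formal positive charge. C3 is a methylene end with two hydrogens. N9 also bears a methyl group. C2 also bears a methylsulfonyl group, bonded through sulfur. C7 is a ketone carbon whose remaining substituent is a dimethoxymethyl group, one carbon with two methoxy groups and a hydrogen. The product `COC(OC)[C:7]1=[C:2](S(C)(=O)=O)[N:9](C)[CH2:3][O:4]1` carries no formal charge. It holds a five-membered ring whose members are O4, C7, C2, N9 and C3. O4 is an ether oxygen between C3 and C7. N9 is a neutral nitrogen with three single bonds, to C2, C3 and the methyl carbon. Neither C2 nor C7 bears a hydrogen in the product.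

The zero of every barrier is the reactant at its lowest located minimum; no structure was relaxed in a solvent model: each such model acts on the gas-phase geometries as they are; one level serves throughout, B3LYP-D3(BJ)/def2-SVP, and the energies are electronic. This step's barrier stands at 6.0 kcal/mol in the gas phase and at 6.6 kcal/mol in a conductor-like polarizable continuum model of toluene: the change of medium shifts the barrier by +0.6 kcal/mol. Taking the 55 counted steps of the class together, a median shift of +0.6 kcal/mol is found, and a span of +0.2 kcal/mol to +1.0 kcal/mol for eight of ten; this step is one of the counted; it lies within that span. With a further step of the class in view, to get the barrier in the conductor-like model of toluene, add 0.6 kcal/mol to the one in the gas phase; the margin that goes with the estimate is 0.4 kcal/mol, the farthest that the span runs from its median; no error of a continuum model is in that margin, only the spread of the shift; at 0.4 kcal/mol the margin is over half of the median's 0.6 kcal/mol: the rule says which way the barrier shifts rather than how far. Put to this step, the rule gives 6.0 kcal/mol plus 0.6 kcal/mol, or 6.6 kcal/mol: to the tenth the barrier computed in the conductor-like model of toluene; had nothing been added, 0.6 kcal/mol would lie between the two.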